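What exactly changes when methanol meets this ketone, and what barrier goes with it?

Begin with what the drawing puts on the reacting atoms: `[CH3:1][OH:5].COC[C:6](CC(C)C)=[O:9]>>[CH2:1]=[O:5].COC[C@H:6](CC(C)C)[OH:9]`. The step drawn here, read from left to right, is an uncatalysed transfer of two hydrogens from an alcohol to a carbonyl group.

The alcohol is methanol, `[CH3:1][OH:5]`. Its carbon, C1, carries three hydrogens, one of them named H1, and it also carries the oxygen O5. O5 in turn carries the hydrogen H5. The two named hydrogens therefore sit on neighbouring atoms, H1 on carbon and H5 on oxygen.

The carbonyl partner is `COC[C:6](=[O:9])CC(C)C`, an open-chain ketone. Its carbonyl carbon is C6 and its carbonyl oxygen is O9. C6 bears two carbon substituents and carries no hydrogen. On one side stands a methoxymethyl group, a methylene joined to the oxygen of a methoxy group. On the other side stands an isobutyl group, whose methylene is joined to C6 and whose branching carbon carries two methyl groups.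

Now the bonds, all of them between named atoms. Two bonds form: H1-C6 and H5-O9. Two bonds break: H1-C1 and O5-H5. C1-O5 rises to a double bond, and C6-O9 drops to a single bond.

The products are formaldehyde, `[CH2:1]=[O:5]`, in which C1 keeps its two unnamed hydrogens, and the alcohol `COC[C@@H:6]([OH:9])CC(C)C`. In that alcohol C6 now bears the former H1, and O9 is a hydroxyl oxygen bearing the former H5. With four different groups on it, C6 is a stereocentre, drawn here in one configuration.

The geometries come from B3LYP-D3(BJ)/def2-SVP; the barriers, electronic energies in the gas phase, count from the separated molecules. From B3LYP/def2-SVP to B3LYP-D3(BJ)/def2-SVP this step's barrier goes from 27.5 kcal/mol to 22.3 kcal/mol: by -5.2 kcal/mol. Among the 75 steps of its class computed alike the median move is -5.2 kcal/mol; between -6.8 kcal/mol and -4.2 kcal/mol lie eight of ten: this step lies inside that span. What to allow for on a next step of this class computed alike: 1.6 kcal/mol around the barrier at B3LYP/def2-SVP with the class's median added, as in eight of ten or more of these steps. On this step itself 27.5 kcal/mol with the median added gives 22.3 kcal/mol, 0.0 kcal/mol from the 22.3 kcal/mol at B3LYP-D3(BJ)/def2-SVP: within that allowance; without the median added the miss is 5.2 kcal/mol; this step is one of the 75 steps counted. With the geometries unchanged, a better level, ωB97M-V/def2-TZVP, gives this step a barrier of 31.3 kcal/mol.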